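A: Start with the drawn structure, `N#C[C:4]1=[CH:1][CH:6]=[CH:2]C[CH2:3]1`. A six-membered ring carries a cyano group on C4. C4 is double-bonded to C1, C1 is joined to C6, and C6 is double-bonded to C2. C3 sits next to C4 and bears H3. One further methylene carbon links C3 to C2.

B: And the product?

A: `N#C[C:4]1=[CH:3]C[CH2:2][CH:6]=[CH:1]1`. The H3-C3 bond breaks and H3-C2 forms. C3-C4 rises to a double bond, and so does C1-C6. C4-C1 drops to a single bond, as does C6-C2. The cyano group stays on C4, which is part of a diene on both sides of the arrow.

B: What would one say from the drawing alone?

A: The forecaster reasoned that reactant and product should be nearly equal in energy. From that it reasoned that the saddle point should sit midway along the path. It expected the two bonds to hydrogen to change in concert, with neither leading. It also expected a single smooth stage with no intermediate.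

B: And the height of the climb?

A: The forecaster thought that the cyano group would have a small influence at its position in the chain. It expected a barrier close to that of the unsubstituted ring, somewhat lowered by the polar group.

B: Then set the conventions and walk the path.

A: For the energies, what follows is electronic energy at B3LYP-D3(BJ)/def2-SVP in the gas phase wherever nothing else is named, with each barrier counted from the minimum at the reactant end of the path. For the bonds, the bond orders are of Wiberg's kind, in the IAO basis and the charges are IAO charges.

B: Where does H3 stand on the way up?

A: Look at its two contacts, to C3 and to C2: 21% into the stretch of the path in which the bonds change, the electronic energy at B3LYP-D3(BJ)/def2-SVP in the gas phase stands at 29.5 kcal/mol above the minimum at the reactant end of the path; H3-C2 is 1.82 Å long (bond order 0.11), H3-C3 is 1.19 Å long (0.80).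

B: Where along this stretch is the top?

A: In the calculation the transition state comes at 50% of the stretch of the path in which the bonds change. On its location, the blind forecast that the transition state would be central holds: judged by how far the bond changes have come, the transition state is central.

B: How high is it?

A: The optimised saddle point corresponds to a barrier of 44.7 kcal/mol in electronic energy above the minimum at the reactant end of the path at B3LYP-D3(BJ)/def2-SVP in the gas phase. A single-point energy on the same geometry gives a barrier of 45.5 kcal/mol in electronic energy above the minimum at the reactant end of the path at ωB97M-V/def2-TZVP//B3LYP-D3(BJ)/def2-SVP in the gas phase.

B: How does that compare with the estimate made from the drawing?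

A: The blind forecast of 33.0 kcal/mol for the barrier in electronic energy above the minimum at the reactant end of the path at B3LYP-D3(BJ)/def2-SVP in the gas phase lies 11.7 kcal/mol under the calculated value.

B: Now the sequence of the two bonds to hydrogen.

A: The midpoints of the two changes are these: H3-C3 reaches half of its change at 48% of the stretch of the path in which the bonds change, and H3-C2 reaches half of its change at 52% of that stretch. As to the sequence, the blind forecast that the two bonds would change together along the path holds: along the path H3-C3 and H3-C2 change together.

B: Is there any break in the profile?

A: Concerning the profile, the forecast that the path would run in one stage holds: the path has a single stage.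

B: Finish on the product side. Where is H3 near the end of the stretch?

A: Look again at the same two contacts: 93% into the stretch of the path in which the bonds change, the electronic energy at B3LYP-D3(BJ)/def2-SVP in the gas phase stands at 22.8 kcal/mol above the minimum at the reactant end of the path; H3-C2 is 1.13 Å long (bond order 0.86), H3-C3 is 2.00 Å long (0.05).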